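`[CH2:6]=[N+:4]=[N-:5].C/[N:8]=[CH:2]/CC(F)F`

In the diazo partner, the reacting carbon C6 is a methylene end with two hydrogens, bonded to N4, and N5 is the terminal nitrogen. In the imine, N8 carries a methyl group, while C2 carries one hydrogen and a methylene group that leads to a carbon with two fluorine atoms. The fluorines therefore sit on neither reacting atom. The reaction as drawn is `[CH2:6]=[N+:4]=[N-:5].C/[N:8]=[CH:2]/CC(F)F>>C[N:8]1[N:5]=[N:4][CH2:6][C@H:2]1CC(F)F`. As drawn, from left to right, this step is a 1,3-dipolar cycloaddition of a diazo compound to an imine. Two bonds form, C6-C2 and N5-N8, and a ring of five atoms closes. C6-N4 drops to a single bond, and so does C2-N8.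

How high is the saddle point between the two ends, and how many correct numbers can describe that height? Which kind of energy does a quoted barrier carry, and from which starting point is it counted? As a convention, energies are given in electronic energy at ωB97M-V/def2-TZVP//B3LYP-D3(BJ)/def2-SVP in the gas phase, unless something else is named, and a barrier is counted from the separated molecules. On that footing, the calculation finds a barrier in electronic energy above the separated molecules at ωB97M-V/def2-TZVP//B3LYP-D3(BJ)/def2-SVP in the gas phase that comes to 17.1 kcal/mol.

The next question concerns the kind of energy. With zero-point energy included, the same saddle point has a barrier in electronic energy with zero-point energy above the separated molecules at ωB97M-V/def2-TZVP//B3LYP-D3(BJ)/def2-SVP in the gas phase that comes to 19.4 kcal/mol. The enthalpy of activation is the enthalpy difference between the transition state and its starting point, which adds thermal motion and the pressure-volume term to the electronic and zero-point energies. For this step, the computed value is a barrier in enthalpy above the separated molecules at ωB97M-V/def2-TZVP//B3LYP-D3(BJ)/def2-SVP in the gas phase that comes to 18.3 kcal/mol. The harmonic treatment of free energy brings a barrier in free energy (harmonic, 1 atm) above the separated molecules at ωB97M-V/def2-TZVP//B3LYP-D3(BJ)/def2-SVP in the gas phase that comes to 31.7 kcal/mol. Treating the low modes after Grimme brings a barrier in free energy (low modes after Grimme, 1 atm) above the separated molecules at ωB97M-V/def2-TZVP//B3LYP-D3(BJ)/def2-SVP in the gas phase that comes to 31.8 kcal/mol. A change of standard state gives a barrier in free energy (harmonic, 1 M) above the separated molecules at ωB97M-V/def2-TZVP//B3LYP-D3(BJ)/def2-SVP in the gas phase that comes to 29.8 kcal/mol. With both the low-mode treatment and that standard state, the entry is a barrier in free energy (low modes after Grimme, 1 M) above the separated molecules at ωB97M-V/def2-TZVP//B3LYP-D3(BJ)/def2-SVP in the gas phase that comes to 29.9 kcal/mol.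

What happens when the zero moves? The two partners also form a complex, and the count can begin there. From this minimum, the calculation places a barrier in electronic energy above the complex of the two partners at ωB97M-V/def2-TZVP//B3LYP-D3(BJ)/def2-SVP in the gas phase that comes to 21.2 kcal/mol. The corresponding free-energy entry is a barrier in free energy (harmonic, 1 M) above the complex of the two partners at ωB97M-V/def2-TZVP//B3LYP-D3(BJ)/def2-SVP in the gas phase that comes to 25.9 kcal/mol. For the distance between the two zeros, counted from the complex of the two partners the barrier in electronic energy at B3LYP-D3(BJ)/def2-SVP in the gas phase is 6.6 kcal/mol higher than counted from the separated molecules. Keep basis-set superposition in mind: with a double-zeta basis, partners that sit close use each other's basis functions, so the complex and the saddle point both come out a few kcal/mol too low relative to the separated molecules.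

Where does the step lead? The path ends with a -23.5 kcal/mol reaction energy in electronic energy between the minima at the two ends of the path at ωB97M-V/def2-TZVP//B3LYP-D3(BJ)/def2-SVP in the gas phase. The same path shows a -19.8 kcal/mol reaction energy in electronic energy between the minima at the two ends of the path at B3LYP-D3(BJ)/def2-SVP in the gas phase.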